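We start from the groups drawn on the reacting atoms in `c1coc(/[CH:1]=[CH:2]/[CH:4]=[CH2:9])c1.c1coc([CH:5]=[O:6])n1>>c1coc([C@@H:1]2[CH:2]=[CH:4][CH2:9][C@@H:5](c3ncco3)[O:6]2)c1`. C1 carries the furan ring and C9 is a methylene end, with C2 and C4 between them. C5 is an aldehyde carbon bearing the oxazole ring, and O6 is its oxygen.

As drawn, from left to right, this step is a hetero-Diels-Alder reaction of a diene with a heterodienophile.

On the board, C9-C5 forms and C1-O6 forms. C4-C2 rises to a double bond. C9-C4 drops to a single bond, C2-C1 drops to a single bond, and C5-O6 drops to a single bond. The new ring of the product holds six atoms.

What would we expect from these structures alone? The forecaster reasoned that the furan ring should raise the donor character of the diene. It reasoned that the oxazole ring should lower the acceptor orbital of the carbonyl group. The forecaster reasoned that the strong carbonyl pi bond would make this partner weaker than an activated alkene, and it expected a barrier above that of an all-carbon case. The forecaster expected energy to be released in trading two pi bonds for two sigma bonds. It reasoned that this release would be smaller than in an all-carbon case, and that lost conjugation between the vinyl group and the furan would cost something as well.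

Now we turn to the calculation, and we fix our terms first: the level is ωB97M-V/def2-TZVP//B3LYP-D3(BJ)/def2-SVP in the gas phase, the energies are given in electronic energy and a barrier is counted from the separated molecules, unless something else is named. How high is the climb? The saddle point stands at a barrier of 22.2 kcal/mol at ωB97M-V/def2-TZVP//B3LYP-D3(BJ)/def2-SVP in the gas phase, in electronic energy, above the separated molecules. The blind forecast of 27.0 kcal/mol for the barrier in electronic energy above the separated molecules at ωB97M-V/def2-TZVP//B3LYP-D3(BJ)/def2-SVP in the gas phase turned out 4.8 kcal/mol too high.

We keep this saddle point and change the kind of energy. With zero-point energy we write a barrier of 23.9 kcal/mol at ωB97M-V/def2-TZVP//B3LYP-D3(BJ)/def2-SVP in the gas phase, in electronic energy with zero-point energy, above the separated molecules. Enthalpy brings a barrier of 23.1 kcal/mol at ωB97M-V/def2-TZVP//B3LYP-D3(BJ)/def2-SVP in the gas phase, in enthalpy, above the separated molecules. Free energy then comes in with a barrier of 37.1 kcal/mol at ωB97M-V/def2-TZVP//B3LYP-D3(BJ)/def2-SVP in the gas phase, in free energy (harmonic, 1 atm), above the separated molecules. With the low modes treated after Grimme, we have a barrier of 38.2 kcal/mol at ωB97M-V/def2-TZVP//B3LYP-D3(BJ)/def2-SVP in the gas phase, in free energy (low modes after Grimme, 1 atm), above the separated molecules.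

For dissolved molecules the standard state of a free energy is a fixed reference concentration at which each species is counted, in place of a fixed pressure. On that footing the harmonic treatment gives a barrier of 35.2 kcal/mol at ωB97M-V/def2-TZVP//B3LYP-D3(BJ)/def2-SVP in the gas phase, in free energy (harmonic, 1 M), above the separated molecules. The Grimme treatment of the low modes gives a barrier of 36.3 kcal/mol at ωB97M-V/def2-TZVP//B3LYP-D3(BJ)/def2-SVP in the gas phase, in free energy (low modes after Grimme, 1 M), above the separated molecules.

Next we hold the structures and change the method. Level after level on the same structures (the saddle point and the minima on both sides, from B3LYP-D3(BJ)/def2-SVP), the barrier in electronic energy above the separated molecules in the gas phase reads 18.4 kcal/mol at B3LYP-D3(BJ)/def2-SVP, 18.7 kcal/mol at PBE0-D3(BJ)/def2-TZVP, 22.7 kcal/mol at ωB97X-D/6-311+G(d,p) and 22.2 kcal/mol at ωB97M-V/def2-TZVP. On the board, from B3LYP-D3(BJ)/def2-SVP to PBE0-D3(BJ)/def2-TZVP//B3LYP-D3(BJ)/def2-SVP the barrier, counted from the separated molecules, moves by 0.3 kcal/mol: the two values count as about the same; both barriers are in electronic energy in the gas phase. Next, from B3LYP-D3(BJ)/def2-SVP to ωB97X-D/6-311+G(d,p)//B3LYP-D3(BJ)/def2-SVP the barrier, counted from the separated molecules, rises by 4.3 kcal/mol; both barriers are in electronic energy in the gas phase.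

Last come the continuum solvents. For acetonitrile, going from the gas phase to a conductor-like polarizable continuum model of acetonitrile at B3LYP-D3(BJ)/def2-SVP, in electronic energy, moves the barrier, counted from the separated molecules, by 0.9 kcal/mol: the two values count as about the same, and going from the gas phase to the SMD (solvation model based on density) continuum model of acetonitrile at B3LYP-D3(BJ)/def2-SVP, in electronic energy, moves the barrier, counted from the separated molecules, by 0.8 kcal/mol: the two values count as about the same. Toluene comes next: going from the gas phase to a conductor-like polarizable continuum model of toluene at B3LYP-D3(BJ)/def2-SVP, in electronic energy, moves the barrier, counted from the separated molecules, by 0.6 kcal/mol: the two values count as about the same, and going from the gas phase to the SMD (solvation model based on density) continuum model of toluene at B3LYP-D3(BJ)/def2-SVP, in electronic energy, moves the barrier, counted from the separated molecules, by 0.7 kcal/mol: the two values count as about the same.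

Where does the step lead? This step has a reaction energy of -22.4 kcal/mol at ωB97M-V/def2-TZVP//B3LYP-D3(BJ)/def2-SVP in the gas phase, in electronic energy, between the minima at the two ends of the path. The same path has a reaction energy of -14.9 kcal/mol at B3LYP-D3(BJ)/def2-SVP in the gas phase, in electronic energy, between the minima at the two ends of the path. The two sides have a reaction energy of -24.8 kcal/mol at ωB97M-V/def2-TZVP//B3LYP-D3(BJ)/def2-SVP in the gas phase, in electronic energy, between the separate, relaxed molecules of the two sides. The blind forecast of -18.0 kcal/mol for the reaction energy in electronic energy between the separate, relaxed molecules of the two sides at ωB97M-V/def2-TZVP//B3LYP-D3(BJ)/def2-SVP in the gas phase turned out 6.8 kcal/mol too high.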